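`COC(=O)c1ccc([S@:7](=O)[O:3][CH2:5][C:6]#[CH:8])cc1`

In the reactant S7 carries three groups: a double-bonded oxygen, an aryl ring with a methyl ester para to sulfur, and O3. O3 leads on to the methylene carbon C5, which is joined to the alkyne carbon C6, and C6 is triply bonded to the terminal carbon C8. Drawn with its labels, the step is `COC(=O)c1ccc([S@:7](=O)[O:3][CH2:5][C:6]#[CH:8])cc1>>COC(=O)c1ccc([S@@:7](=O)([CH:8]=[C:6]=[CH2:5])=[O:3])cc1`. As drawn, from left to right, this step is a [2,3] rearrangement of a propargyl sulfinate to an allenyl sulfone. The C8-S7 bond forms and the C5-O3 bond breaks. C6-C5 gains double-bond character, O3-S7 rises to a double bond, and C8-C6 goes from a triple to a double bond. The atoms S7, O3, C5, C6 and C8 form a ring of five atoms at the transition state.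

From these structures the forecaster reasoned that the sulfur lone pair would supply the electrons for the new bond. It reasoned that the sulfinate oxygen should be a good leaving group toward carbon. The alkyne would have to bend considerably to reach sulfur in so small a ring. The forecaster thought that the ester-bearing ring would dampen the nucleophilicity of sulfur and would also stabilise negative character on the sulfonyl fragment, and that these effects would roughly cancel. For the energy of reaction, the forecaster argued that a sulfone with two strong sulfur-oxygen double bonds and a carbon-sulfur bond should lie clearly downhill from the sulfinate ester. It expected a small penalty for turning the alkyne into an allene, and it expected conjugation of the allene with the sulfonyl group to offset part of that penalty.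

What follows is electronic energy at ωB97M-V/def2-TZVP on geometries from B3LYP-D3(BJ)/def2-SVP in the gas phase wherever nothing else is named, with each barrier counted from the reactant at its lowest located minimum. For the saddle point the calculation finds a barrier in electronic energy above the reactant at its lowest located minimum at ωB97M-V/def2-TZVP//B3LYP-D3(BJ)/def2-SVP in the gas phase that comes to 28.1 kcal/mol. On the height of this climb, the blind forecast of 27.0 kcal/mol for the barrier in electronic energy above the reactant at its lowest located minimum at ωB97M-V/def2-TZVP//B3LYP-D3(BJ)/def2-SVP in the gas phase was 1.1 kcal/mol too low, which counts as a hit.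

Next along the ladder of energies stands a barrier in electronic energy with zero-point energy above the reactant at its lowest located minimum at ωB97M-V/def2-TZVP//B3LYP-D3(BJ)/def2-SVP in the gas phase that comes to 27.8 kcal/mol. Then comes a barrier in enthalpy above the reactant at its lowest located minimum at ωB97M-V/def2-TZVP//B3LYP-D3(BJ)/def2-SVP in the gas phase that comes to 26.9 kcal/mol. The step to thermal corrections with entropy yields a barrier in free energy (harmonic, 1 atm) above the reactant at its lowest located minimum at ωB97M-V/def2-TZVP//B3LYP-D3(BJ)/def2-SVP in the gas phase that comes to 30.0 kcal/mol. Another treatment of the soft vibrations brings a barrier in free energy (low modes after Grimme, 1 atm) above the reactant at its lowest located minimum at ωB97M-V/def2-TZVP//B3LYP-D3(BJ)/def2-SVP in the gas phase that comes to 29.1 kcal/mol. A standard state names the concentration of a dissolved species at which its free energy is quoted. The two treatments then give a barrier in free energy (harmonic, 1 M) above the reactant at its lowest located minimum at ωB97M-V/def2-TZVP//B3LYP-D3(BJ)/def2-SVP in the gas phase that comes to 30.0 kcal/mol and a barrier in free energy (low modes after Grimme, 1 M) above the reactant at its lowest located minimum at ωB97M-V/def2-TZVP//B3LYP-D3(BJ)/def2-SVP in the gas phase that comes to 29.1 kcal/mol.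

The structures can stay fixed while the method changes: on the geometries optimised at B3LYP-D3(BJ)/def2-SVP, the saddle point's and those of the minima on both sides, the barrier in electronic energy above the reactant at its lowest located minimum in the gas phase comes to 32.4 kcal/mol at B3LYP-D3(BJ)/def2-SVP, 29.3 kcal/mol at B3LYP-D3(BJ)/6-31G(d), 33.7 kcal/mol at ωB97X-D/def2-SVP, 27.3 kcal/mol at ωB97X-D/def2-TZVP and 28.1 kcal/mol at ωB97M-V/def2-TZVP. Going from B3LYP-D3(BJ)/def2-SVP to B3LYP-D3(BJ)/6-31G(d)//B3LYP-D3(BJ)/def2-SVP, in electronic energy in the gas phase, lowers the barrier, counted from the reactant at its lowest located minimum, by 3.1 kcal/mol. Going from B3LYP-D3(BJ)/def2-SVP to ωB97X-D/def2-SVP//B3LYP-D3(BJ)/def2-SVP, in electronic energy in the gas phase, raises the barrier, counted from the reactant at its lowest located minimum, by 1.3 kcal/mol. Going from B3LYP-D3(BJ)/def2-SVP to ωB97X-D/def2-TZVP//B3LYP-D3(BJ)/def2-SVP, in electronic energy in the gas phase, lowers the barrier, counted from the reactant at its lowest located minimum, by 5.1 kcal/mol.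

The step leads to the allenyl sulfone. The path ends with a reaction energy of -14.2 kcal/mol in electronic energy between the minima at the two ends of the path at ωB97M-V/def2-TZVP//B3LYP-D3(BJ)/def2-SVP in the gas phase. The two molecules show a reaction energy of -14.2 kcal/mol in electronic energy between the separate, relaxed molecules of the two sides at ωB97M-V/def2-TZVP//B3LYP-D3(BJ)/def2-SVP in the gas phase. The path also has a reaction energy of -1.8 kcal/mol in electronic energy between the minima at the two ends of the path at B3LYP-D3(BJ)/def2-SVP in the gas phase. The blind forecast of -20.0 kcal/mol for the reaction energy in electronic energy between the separate, relaxed molecules of the two sides at ωB97M-V/def2-TZVP//B3LYP-D3(BJ)/def2-SVP in the gas phase was 5.8 kcal/mol too low.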